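`O[CH3:4].C/[N:6]=[C:1](\O)[C-:2]=[NH2+:9]`

Let us start with the bookkeeping of bonds. C4-C2 forms and N6-H4 forms, while C4-H4 breaks. Those are the changes you can read directly from the drawn structures of `O[CH3:4].C/[N:6]=[C:1](\O)[C-:2]=[NH2+:9]>>C[NH:6]/[C:1](O)=[C:2](/[NH2:9])[CH2:4]O`.

Who brings what? The molecule `O[CH3:4]` carries C4 and the hydrogen H4 attached to it, along with a hydroxyl group. Its reaction partner `C/[N:6]=[C:1](\O)[C-:2]=[NH2+:9]` carries a formally negative carbon, C2, drawn with a double bond to the formally positive nitrogen N9. C2 is also joined to C1, and C1 bears a hydroxyl group and a double bond to N6, the nitrogen with the methyl group. So you see what happens to the carbon-hydrogen bond of the alcohol: its carbon goes to C2, its hydrogen goes to N6.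

What about the skeleton in between? In the product `C[NH:6]/[C:1](O)=[C:2](/[NH2:9])[CH2:4]O` no formal charges are drawn. C2-N9 drops to a single bond, C1-C2 rises to a double bond, and N6-C1 drops to a single bond.

What does the saddle point look like? Follow the atoms round: C4, H4, N6, C1, C2 and back to C4. At the transition state these five reacting atoms form a ring, and C2-N9 is the changing bond that lies outside it.

Now the questions. How high is the barrier, and how does the number differ when other levels are evaluated on the same optimised structures? You need a convention for that: the level is B3LYP-D3(BJ)/def2-SVP in the gas phase and the energies are given in electronic energy, unless something else is named; a barrier is counted from the separated molecules.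

Take the levels one after another, and you find that on the geometries optimised at B3LYP-D3(BJ)/def2-SVP, the saddle point's and those of the minima on both sides, the barrier in electronic energy above the separated molecules in the gas phase comes to 37.5 kcal/mol at B3LYP-D3(BJ)/def2-SVP, 42.2 kcal/mol at B3LYP/def2-SVP, 44.5 kcal/mol at M06-2X/def2-TZVP and 45.1 kcal/mol at ωB97M-V/def2-TZVP.

What is the part of the dispersion term? Here, at B3LYP-D3(BJ)/def2-SVP, in electronic energy, the D3(BJ) dispersion term lowers the barrier, counted from the separated molecules, by 4.6 kcal/mol.

Now set the other two levels against the one that gave the geometries. For one of them, going from B3LYP-D3(BJ)/def2-SVP to M06-2X/def2-TZVP//B3LYP-D3(BJ)/def2-SVP, in electronic energy in the gas phase, raises the barrier, counted from the separated molecules, by 6.9 kcal/mol.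

And for the remaining one, going from B3LYP-D3(BJ)/def2-SVP to ωB97M-V/def2-TZVP//B3LYP-D3(BJ)/def2-SVP, in electronic energy in the gas phase, raises the barrier, counted from the separated molecules, by 7.5 kcal/mol.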